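Two bonds to make in `COC(=O)C[C:7]#[N+:4][S-:9].O=C[CH:1]=[CH2:3]>>COC(=O)C[C:7]1=[N:4][S:9][CH2:3][C@@H:1]1C=O`: C7-C1 and S9-C3. Nothing breaks outright, but two bonds change order as drawn: C7-N4 drops from a triple to a double bond and C1-C3 drops to a single bond. Note for later: read the left side atom by atom. The sulfur-bearing reactant is a methyl ester whose carbonyl carbon is joined to a methylene group, and that methylene group is joined to C7. C7 carries a triple bond to N4, N4 bears a formal plus charge, and S9 is joined to N4 and bears a formal minus charge. The two reacting ends of this reactant are C7 and S9, with N4 between them. The other reactant is a three-carbon aldehyde with a terminal alkene: C3 is the methylene end, and C1 is the alkene carbon that bears the aldehyde group. Now pair up the ends: C7 pairs with C1, and S9 pairs with C3. As drawn, the product's ring runs C7, N4, S9, C3, C1 and back to C7, so it has five members. Both formal charges are gone in the product. N4 keeps its single bond to S9, and C7-N4 stands in the ring as a double bond. S9 ends up with two single bonds, one to N4 and one to C3. C1 carries a hydrogen, the aldehyde group, C3 and C7, so it is a stereocentre, drawn as one configuration. The ester arm stays on C7 and the aldehyde group stays on C1, both unchanged as drawn. At the saddle point of this step, the aldehyde's carbonyl group is s-trans to the reacting C1-C3 double bond.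

No structure was relaxed in a solvent: each number there rests on single points at the gas-phase geometries and is set against the gas phase; energies are electronic, at B3LYP-D3(BJ)/def2-SVP, the barrier counted from the complex of the two partners; 0.5 kcal/mol or less counts as about the same. The calculation gives a barrier of 7.9 kcal/mol in the gas phase. Acetonitrile raises the barrier by 1.0 kcal/mol in the conductor-like model and raises it by 1.4 kcal/mol in SMD. Toluene raises the barrier by 0.5 kcal/mol in the conductor-like model and raises it by 1.1 kcal/mol in SMD: the first counts as about the same as in the gas phase. In the conductor-like model the barrier comes out about the same in acetonitrile and in toluene: 0.5 kcal/mol apart. By charge is meant the IAO charge. The labelled atoms, as drawn, are C7, N4 and S9 of the sulfur-bearing reactant and C1 and C3 of the aldehyde: C7-C1 and S9-C3 form between them, C7-N4 drops from a triple to a double bond, and C1-C3 drops to a single bond. The labelled atoms bear 0.15 e more charge, whatever its sign, at the transition state than at the reactant end of the path. Take 100 steps computed alike whose labelled atoms bear over 0.10 e more charge, signs aside, at the transition state: acetonitrile in the conductor-like model lowers the barrier in 64 of them, leaves it about the same in 20 and raises it in 16; this step is among the 16 with the higher barrier; in SMD acetonitrile raises this step's barrier.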